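Note to self, for when I come back to this one.

Bonds to sort out in `FC(F)(F)c1cccc(/[C:6]([CH:9]=[CH2:11])=[CH:4]/[CH:7]=[CH:8]\[CH3:5])c1>>FC(F)(F)c1cccc([C:6](=[CH:9]/[CH3:11])/[CH:4]=[CH:7]\[CH:8]=[CH2:5])c1`: H5-C11 forms and H5-C5 breaks.

As drawn, from left to right, this step is a [1,7]-sigmatropic hydrogen shift.

Reading the drawing: C5, C8, C7, C4, C6, C9 and C11 make one open chain of seven carbons. C6 carries a benzene ring, and the trifluoromethyl group stands meta to the chain on that ring. On the left side C5 is a methyl end that holds H5 and C11 is a methylene end; on the right side the two ends have swapped roles. The rest of the change is in the chain itself. C5-C8 rises to a double bond, C7-C4 rises to a double bond and C6-C9 rises to a double bond. C8-C7 drops to a single bond, C4-C6 drops to a single bond and C9-C11 drops to a single bond.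

The saddle point between `C=C/C(=C\C=C/C)c1cccc(C(F)(F)F)c1` and `C=C/C=C\C(=C/C)c1cccc(C(F)(F)F)c1` and the minima on both sides were optimised at B3LYP-D3(BJ)/def2-SVP. Each other level here is a single point on those geometries: M06-2X/def2-TZVP, ωB97X-D/def2-TZVP and B3LYP-D3(BJ)/6-31G(d).

So the open questions are these. How high is the saddle point above the reactant? How far does that number differ from level to level? And how do the two ends of the step compare in energy at each level?

What follows is electronic energy at B3LYP-D3(BJ)/def2-SVP in the gas phase wherever nothing else is named, with each barrier counted from the reactant at its lowest located minimum.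

I want the shifts on the page ahead of the barriers. Step over to the first single point. In electronic energy in the gas phase, the change from B3LYP-D3(BJ)/def2-SVP to M06-2X/def2-TZVP//B3LYP-D3(BJ)/def2-SVP raises the barrier, counted from the reactant at its lowest located minimum, by 4.4 kcal/mol. Same question for the second single point, from the same starting place. In electronic energy in the gas phase, the change from B3LYP-D3(BJ)/def2-SVP to ωB97X-D/def2-TZVP//B3LYP-D3(BJ)/def2-SVP raises the barrier, counted from the reactant at its lowest located minimum, by 4.1 kcal/mol.

Now the barriers themselves, in the same order of levels, opened by the level of the geometry. Here the calculation has a barrier of 21.8 kcal/mol in electronic energy above the reactant at its lowest located minimum at B3LYP-D3(BJ)/def2-SVP in the gas phase. The first single point carries a barrier of 26.2 kcal/mol in electronic energy above the reactant at its lowest located minimum at M06-2X/def2-TZVP//B3LYP-D3(BJ)/def2-SVP in the gas phase. The second one carries a barrier of 25.9 kcal/mol in electronic energy above the reactant at its lowest located minimum at ωB97X-D/def2-TZVP//B3LYP-D3(BJ)/def2-SVP in the gas phase. One level is still open. Its entry is a barrier of 22.8 kcal/mol in electronic energy above the reactant at its lowest located minimum at B3LYP-D3(BJ)/6-31G(d)//B3LYP-D3(BJ)/def2-SVP in the gas phase.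

That leaves the two ends of the step, taken in the same order. The series opens with a reaction energy in electronic energy between the separate, relaxed molecules of the two sides at B3LYP-D3(BJ)/def2-SVP in the gas phase that comes to 1.4 kcal/mol. Next comes a reaction energy in electronic energy between the separate, relaxed molecules of the two sides at M06-2X/def2-TZVP//B3LYP-D3(BJ)/def2-SVP in the gas phase that comes to 1.3 kcal/mol. Then there is a reaction energy in electronic energy between the separate, relaxed molecules of the two sides at ωB97X-D/def2-TZVP//B3LYP-D3(BJ)/def2-SVP in the gas phase that comes to 1.0 kcal/mol. The series closes on a reaction energy in electronic energy between the separate, relaxed molecules of the two sides at B3LYP-D3(BJ)/6-31G(d)//B3LYP-D3(BJ)/def2-SVP in the gas phase that comes to 1.2 kcal/mol.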